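The reaction `[cH:5]1[cH:10][n:6][n:3][cH:1][n:4]1.CC(=O)[C:2](C)=[CH2:7]>>CC(=O)[C@@:2]1(C)[C@@H:10]2[CH:5]=[N:4][C@@H:1]([N:3]=[N:6]2)[CH2:7]1` is a case in which every group near the reacting atoms can be named from the drawing. C2 carries a methyl group and an acetyl group, and a double bond joins it to C7, a methylene end with two hydrogens and no other substituent. All the substitution of the alkene therefore stands on one carbon. The other partner, `[cH:5]1[cH:10][n:6][n:3][cH:1][n:4]1`, is a six-membered ring of three carbons and three nitrogens. Each of its carbons, C1, C5 and C10, bears one hydrogen, and the ring carries no other substituent. C1 stands between N3 and N4. C10 has N6 and C5 as neighbours, and C5 is bonded to N4.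

C1 and C10 lie opposite each other across the ring, linked on one side through N3 and N6 and on the other through N4 and C5. These two carbons are the ring atoms that take up the alkene. C10-C2 forms and C1-C7 forms, in the same step, so the methylene end goes to C1 and the substituted carbon to C10. No bond is drawn as broken: every other change is a change of order. C2-C7 drops to a single bond. N6-N3 rises to a double bond, and C5-N4 rises to a double bond. C10-N6, N3-C1, C5-C10 and C1-N4 drop to single bonds.

In the product, C1 and C10 are the bridgeheads of a bicyclic skeleton, spanned by three bridges of two atoms each: C2 and C7, C5 and N4, N3 and N6. All three nitrogens remain in this skeleton. C2 is now a quaternary carbon bearing the methyl group, the acetyl group, C7 and C10. The drawing assigns three stereocentres, at C1, C2 and C10.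

No structure was relaxed in a solvent: each number there rests on single points at the gas-phase geometries and is set against the gas phase; energies are electronic, at B3LYP-D3(BJ)/def2-SVP, the barrier counted from the complex of the two partners; 0.5 kcal/mol or less counts as about the same. The calculation gives a barrier of 23.3 kcal/mol in the gas phase. In acetonitrile the conductor-like model lowers the barrier by 0.9 kcal/mol and SMD lowers it by 0.3 kcal/mol: the second counts as about the same as in the gas phase. In toluene the conductor-like model lowers the barrier by 0.5 kcal/mol and SMD raises it by 0.7 kcal/mol: the first counts as about the same as in the gas phase. Acetonitrile and toluene leave the barrier 0.4 kcal/mol apart, which counts as about the same, both in the conductor-like model. The charges are IAO charges. The labelled atoms are the ring atoms C1, C5, C10, N3, N4 and N6 and the alkene carbons C2 and C7: at them C10-C2 and C1-C7 form, N6-N3 and C5-N4 rise to double bonds, and C2-C7, C10-N6, N3-C1, C5-C10 and C1-N4 drop to single bonds. The labelled atoms bear about as much charge, whatever its sign, at the transition state as at the reactant end of the path: within 0.10 e. In every 100 of the 8,461 steps computed alike whose labelled atoms bear about as much charge, signs aside, at the transition state, within 0.10 e, acetonitrile in the conductor-like model lowers the barrier in 54, raises it in 13 and leaves it about the same in 33: this step belongs to the 54 with the lower barrier; in SMD acetonitrile leaves this step's barrier about the same.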